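`CN(C)C(=O)[C:1](=[CH2:3])[CH2:6][S@@:9](C)=[O:2]`

What does this step make of its reactant, and which bonds between which labelled atoms are new or gone on the product side? A dimethylamide group sits on C1, and C1 carries the methylene end C3 by a double bond and the methylene carbon C6 by a single bond. C6 is bonded to the sulfur S9, which bears a methyl group and, by a double bond, the oxygen O2. The reaction as drawn is `CN(C)C(=O)[C:1](=[CH2:3])[CH2:6][S@@:9](C)=[O:2]>>CN(C)C(=O)[C:1]([CH2:3][O:2][S:9]C)=[CH2:6]`. As drawn, from left to right, this step is a [2,3]-sigmatropic rearrangement of an allylic sulfoxide or selenoxide (the Mislow-Evans type). The reactant is an allylic sulfoxide whose sulfur S9 is drawn as a stereocentre. The product is a sulfenate ester with a carbon-oxygen-sulfur chain: C3 is bonded to O2, and O2 to S9. C3-O2 is the new bond, between the alkene's methylene end and the sulfoxide oxygen. C6-S9 breaks, so the only carbon left on S9 is that of its methyl group. C3-C1 drops to a single bond and C1-C6 rises to a double bond, which makes C6 the methylene end of the product's alkene. S9-O2 drops to a single bond. Five atoms make up the ring at the transition state: C3, C1, C6, S9 and O2. Reaction energies are differences between the reactant and the product, each at its lowest located minimum; electronic energies in the gas phase are used throughout; both levels are run on one set of geometries, from B3LYP-D3(BJ)/def2-SVP. From B3LYP-D3(BJ)/def2-SVP to B3LYP-D3(BJ)/def2-TZVP this step's reaction energy goes from -9.0 kcal/mol to 3.6 kcal/mol; that is a shift of +12.6 kcal/mol; the reaction energy's sign turns between the two levels. For this class (139 counted steps), the median shift is +11.6 kcal/mol and eight of ten fall between +6.5 kcal/mol and +13.0 kcal/mol; this step, one of those counted, lies inside that span. For a further step in this class, the reaction energy at B3LYP-D3(BJ)/def2-TZVP is estimated as the one at B3LYP-D3(BJ)/def2-SVP plus 11.6 kcal/mol, give or take 5.1 kcal/mol, that span's farthest reach from its median; that margin is on the change of level alone. This step by the rule: -9.0 kcal/mol plus 11.6 kcal/mol comes to 2.6 kcal/mol, against 3.6 kcal/mol at B3LYP-D3(BJ)/def2-TZVP, 1.0 kcal/mol away, inside the margin.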